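`[Rh+2:5]<-1<-2<-3<-4(<-[n:6]5c(cc([C@@H]6COC7(CCCCC7)O6)nc5-c5cccc[cH:4]5)C5CC5)(<-[cH]5[cH]1[cH]4[cH-]2[cH]35)[O:3]C(=[O:2])C`

The organic partner is a pyrimidine carrying a phenyl ring, a cyclopropyl group and a dioxolane ring joined in spiro fashion to a cyclohexane, and it sits on Rh5 through the ring nitrogen N6. The step is drawn here: `[Rh+2:5]<-1<-2<-3<-4(<-[n:6]5c(cc([C@@H]6COC7(CCCCC7)O6)nc5-c5cccc[cH:4]5)C5CC5)(<-[cH]5[cH]1[cH]4[cH-]2[cH]35)[O:3]C(=[O:2])C>>[Rh+2:5]<-1<-2<-3<-4<-5(<-[O:3]=C([OH:2])C)(<-[cH]6[cH-]1[cH]2[cH]4[cH]36)[c:4]1c(-c2nc([C@@H]3COC4(CCCCC4)O3)cc(C3CC3)[n:6]52)cccc1`

The change drawn is a metalation of an aromatic carbon by rhodium, with the proton passed to a bound carboxylate. An arrow shows a ligand atom that lends electrons to the metal, and neighbouring carbons with arrows are held side-on as one unit. Both geometries and energies were obtained with OrbMol v2 (a neural network potential). At the start Rh5 bears cyclopentadienyl and acetate. Oxygen O3 of that acetate is the atom on Rh5, and O2 stands free. C4 is the ortho carbon of the phenyl ring, and H4 is its hydrogen. In the drawing Rh5-C4 and H4-O2 form while C4-H4 breaks. At the start C4 is within reach of Rh5, a contact that is not drawn. The complex carries a single positive charge in all, and no counterion was included. Opening the carboxylate chelate comes before this step and is not in the barrier. At the end, the phenyl ring and the pyrimidine form a metallacycle through C4 and N6, and acetic acid sits on Rh5 through O3.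

The forecaster saw the drawing, the type of step and a note on the start, and no number. It judged the cationic metal quite electrophilic, as the bare cyclopentadienyl ring was less electron-rich than a permethylated one. It took N6 as the anchor, the twisted aryl ring as the part that presented C4-H4 to the metal, and the free oxygen O2 as an internal base. With C4 already touching Rh5, it reasoned that the cost of opening the chelate and bringing the arene in had been paid, leaving only a short concerted proton shift and therefore a low barrier. At the saddle point it pictured Rh5-C4 nearly formed and C4-H4 clearly stretched, with the proton roughly midway or somewhat nearer carbon. For the end it weighed the weaker hold of neutral acid on the cation against the new metal-carbon bond and the relief of ring twist, and it settled on modest exothermicity.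

The calculation comes next. OrbMol v2 approximates ωB97M-V/def2-TZVPD, and a small network trained at that level on like steps corrected the electronic energies. Electronic energies hold no zero-point energy, and a hydrogen moves in this step. Barriers start from the first minimum, as gas-phase electronic energy. The step has to cross a 4.6 kcal/mol barrier. A single initial conformer lies behind the barrier. The forecast of 8.0 kcal/mol for the barrier turned out 3.4 kcal/mol too high. Counted from the start, the final form is 15.9 kcal/mol lower. For end minus start the guess was -6.0 kcal/mol, 9.9 kcal/mol too high.

The geometries come last. Rh5-C4 is 2.46 Å at the start, 2.20 Å at the saddle point and 2.02 Å at the end. The guess of 2.19 Å for Rh5-C4 in the transition state ended up 0.01 Å too short. C4-H4 passes from 1.09 Å at the start to 1.27 Å in the transition structure. For C4-H4 at the saddle point the guess came to 1.33 Å, 0.06 Å too long. At the transition state H4-O2 is 1.40 Å, at the end 0.98 Å. The angle C4-H4-O2 is 167° in the transition structure. At the transition state Rh5-O3 comes to 2.06 Å; it is 2.02 Å at the start and 2.14 Å at the end. The angle O3-Rh5-C4 measures 101° in the transition state. The angle N6-Rh5-C4 is 78° at the transition state and 79° at the end. Only this step of the cycle was computed.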